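What happens to this ring closure when the 4-fluorophenyl group is replaced by a pentafluorophenyl group?

Begin with the one change. The 4-fluorophenyl member carries one fluorine on its aryl ring, at the para position, and the pentafluorophenyl member carries five, one on every ring carbon that bears no other group. Everything else stays as it is. Here is the step for the 4-fluorophenyl member: `Fc1ccc([C+]([CH:7]=[CH2:6])[CH:8]=[CH2:2])cc1>>Fc1ccc(C2=[CH:8][CH2:2][CH2:6][CH+:7]2)cc1`. And here it is for the pentafluorophenyl member: `Fc1c(F)c(F)c([C+]([CH:7]=[CH2:6])[CH:8]=[CH2:2])c(F)c1F>>Fc1c(F)c(F)c(C2=[CH:8][CH2:2][CH2:6][CH+:7]2)c(F)c1F`.

Now read the drawing. The central cationic carbon holds the aryl group and both vinyl arms, with C7 and C8 bonded directly to it. C6 and C2 are the two methylene ends, so a ring closes when C6-C2 forms. The ring in the product has five atoms. C6-C7 drops to a single bond, and so does C8-C2, while the bond between the central carbon and C8 rises to a double bond. The central carbon lies two bonds from C6 and two from C2, and the aryl group stands on it, on neither atom of the new bond and next to neither.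

Two questions are open, then. What does the change at that distance do to the barrier, and what does each transition state look like?

Take the energies. Here, unless something else is named, barriers are counted from the reactant at its lowest located minimum and given in electronic energy, in the gas phase, at ωB97M-V/def2-TZVP//B3LYP-D3(BJ)/def2-SVP. With that settled, from the 4-fluorophenyl member to the pentafluorophenyl member the barrier in electronic energy above the reactant at its lowest located minimum at ωB97M-V/def2-TZVP//B3LYP-D3(BJ)/def2-SVP in the gas phase goes down by 5.4 kcal/mol, from 12.4 kcal/mol to 7.0 kcal/mol.

Turn next to the new bond. How far apart are C6 and C2 at each saddle point? In the optimised structures, C6-C2 at the transition state of the pentafluorophenyl member, 2.16 Å, is longer than that bond at the transition state of the 4-fluorophenyl member, 2.11 Å.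

What about the two reacting atoms themselves? Note that charges are IAO charges and bond orders are Wiberg bond orders in the IAO basis, at B3LYP-D3(BJ)/def2-SVP. At these atoms, the two members are about the same in the charge on C6 and the charge on C2, all at the transition state.

Where on the path does each saddle point stand? The calculation places them like this: the transition state of the 4-fluorophenyl member is central, and the transition state of the pentafluorophenyl member is early.

Where does the step end? For the two products, the reaction energy in electronic energy between the reactant and the product, each at its lowest located minimum at ωB97M-V/def2-TZVP//B3LYP-D3(BJ)/def2-SVP in the gas phase for the 4-fluorophenyl member, -12.3 kcal/mol, is higher than that for the pentafluorophenyl member, -19.7 kcal/mol.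

And what do the energies from the geometry optimisation itself say about the two barriers? There, the barrier in electronic energy above the reactant at its lowest located minimum at B3LYP-D3(BJ)/def2-SVP in the gas phase for the 4-fluorophenyl member, 14.9 kcal/mol, is higher than that for the pentafluorophenyl member, 9.4 kcal/mol.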